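The bonds to make and break, in `CC(C)(N)[N:8]=[C:4]=O.C=[CH2:2]>>C=[CH:2][C:4](=O)[NH:8]C(C)(C)N`: C4-C2 forms, N8-H2 forms, C2-H2 breaks. N8-C4 drops to a single bond. I read it off the drawing: H2 passes from C2 to N8, and C2 joins C4. The reacting atoms C4, C2, H2 and N8 form a ring of four atoms at the transition state.

Now the one change. I start from `CC(C)(N)[N:8]=[C:4]=O` and keep everything else. The 2-aminopropan-2-yl group on N8 gives way to the dihydroxymethyl group, and that partner is `O=[C:4]=[N:8]C(O)O`. N8 takes on the new bond N8-H2. The varied group therefore sits directly on an atom that gains a bond. Two questions stand open. How high is each barrier? What happens at each transition state, bond by bond?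

I fix my terms for the energies: the level is ωB97M-V/def2-TZVP//B3LYP-D3(BJ)/def2-SVP in the gas phase and the energies are given in electronic energy, unless something else is named; a barrier is counted from the complex of the two partners. In the calculation, going from the dihydroxymethyl member to the 2-aminopropan-2-yl member raises the barrier in electronic energy above the complex of the two partners at ωB97M-V/def2-TZVP//B3LYP-D3(BJ)/def2-SVP in the gas phase by 1.7 kcal/mol, from 63.1 kcal/mol to 64.8 kcal/mol.

Now the two saddle points. I fix my terms for the bonds as well: bond orders are Wiberg bond orders in the IAO basis, at B3LYP-D3(BJ)/def2-SVP. The varied group stands on N8. The next bond to ask about is N8-H2. How long is it in each member? N8-H2 at the transition state of the dihydroxymethyl member, 1.56 Å, is longer than that bond at the transition state of the 2-aminopropan-2-yl member, 1.50 Å. I move on to the carbon-carbon bond being made. How long is C4-C2? C4-C2 at the transition state of the 2-aminopropan-2-yl member, 1.74 Å, is longer than that bond at the transition state of the dihydroxymethyl member, 1.68 Å.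

Which bond has come further in each member? At the transition state of the dihydroxymethyl member, C4-C2 is further along than N8-H2, and C4-C2 is further along than C2-H2 at the transition state of the dihydroxymethyl member. I turn to the other member: at the transition state of the 2-aminopropan-2-yl member, N8-H2 is less advanced than C4-C2.

What about C2-H2, and how evenly do the bonds change? The two members are about the same in the C2-H2 distance, the mean share of their change in bond order that the three forming and breaking bonds have made and the synchronicity, all at the transition state. Where does the saddle point sit on the path? The transition state is central in both members.

Where does each step end? As computed, the reaction energy in electronic energy between the minima at the two ends of the path at ωB97M-V/def2-TZVP//B3LYP-D3(BJ)/def2-SVP in the gas phase for the 2-aminopropan-2-yl member, -14.1 kcal/mol, is higher than that for the dihydroxymethyl member, -19.3 kcal/mol.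

Does the N8-H2 distance at the transition state go along with the barrier in this pair?

In this pair the lower barrier in electronic energy above the complex of the two partners at ωB97M-V/def2-TZVP//B3LYP-D3(BJ)/def2-SVP in the gas phase goes with the longer N8-H2 distance at the transition state.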